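`CN1[CH2:4][C:8](c2ccc([N+](=O)[O-])cc2)=[C:7](C)[CH2:1]1`

The ring in this case has five atoms, and its reacting centres are two methylene carbons, C4 and C1. Both are bonded to the ring nitrogen, which bears a methyl group. C4 and C1 share that nitrogen as their common neighbour and are not bonded to each other, so H4 on C4 and H1 on C1 start on different carbons. Each of these carbons holds a second hydrogen, which stays on it as drawn. Next to C4 stands C8, which carries a nitrophenyl group, with the nitro group para to the bond to C8. Next to C1 stands C7, which carries a methyl group. C8 and C7 are joined by the one double bond of the ring as drawn, and the two sides of the ring are therefore unlike.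

The reaction as drawn is `CN1[CH2:4][C:8](c2ccc([N+](=O)[O-])cc2)=[C:7](C)[CH2:1]1>>Cn1[cH:4][c:8](-c2ccc([N+](=O)[O-])cc2)[c:7](C)[cH:1]1.[H][H]`. The step drawn here, read from left to right, is a loss of dihydrogen from a five-membered ring (a 1,4-elimination across the ring).

Reading the two sides against each other, H4-C4 breaks, C1-H1 breaks and H4-H1 forms, so the two hydrogens leave as one molecule of dihydrogen. In the ring, C4-C8 rises to a double bond, C7-C1 rises to a double bond, and C8-C7 drops to a single bond. The ring keeps its five atoms and all three substituents.

Two conventions apply from here on. The level is B3LYP-D3(BJ)/def2-SVP in the gas phase and the energies are given in electronic energy, unless something else is named; a barrier is counted from the minimum at the reactant end of the path. Bond orders are Wiberg bond orders in the IAO basis and charges are IAO charges.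

Along the path, the atoms to watch are H4 and H1, each with its carbon, C4 or C1. 5% into the stretch of the path in which the bonds change, the electronic energy at B3LYP-D3(BJ)/def2-SVP in the gas phase stands at 21.4 kcal/mol above the minimum at the reactant end of the path; H4-H1 is 1.66 Å long (bond order 0.05), H4-C4 is 1.19 Å long (0.85), C1-H1 is 1.21 Å long (0.83).

Where along the path does the transition state lie? The transition state comes at 36% of the stretch of the path in which the bonds change, and judged by how far the bond changes have come, the transition state is central.

H4-C4 lies on the side of the nitrophenyl group, and C1-H1 lies on the side of the methyl group. Do these two bonds change one after the other, or as a pair? Along the path C1-H1 and H4-C4 change together, and at the transition state, C1-H1 and H4-C4 are about equally far along.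

The atoms to look at again are H4 and H1, with C4 and C1 as their carbons. 36% into the stretch of the path in which the bonds change, the electronic energy at B3LYP-D3(BJ)/def2-SVP in the gas phase stands at 45.3 kcal/mol above the minimum at the reactant end of the path; H4-H1 is 1.11 Å long (bond order 0.40), H4-C4 is 1.49 Å long (0.49), C1-H1 is 1.52 Å long (0.47).

In the calculation, at 36% of that stretch the path is not yet at its end: the energy there lies 41.7 kcal/mol above the minimum at the product end of the path. The step carries a reaction energy in electronic energy between the minima at the two ends of the path at B3LYP-D3(BJ)/def2-SVP in the gas phase that comes to 3.6 kcal/mol.

How high is the barrier of this step? The calculation gives the path a 45.3 kcal/mol barrier in electronic energy above the minimum at the reactant end of the path at B3LYP-D3(BJ)/def2-SVP in the gas phase. Beside it stands a 47.9 kcal/mol barrier in electronic energy above the minimum at the reactant end of the path at ωB97M-V/def2-TZVP//B3LYP-D3(BJ)/def2-SVP in the gas phase.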